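Which bonds does the step `CC(C)[CH2:7][C:3]1([N+:6](=[O:5])[O-:8])CCC1>>CC(C)[CH:7]=[C:3]1CCC1.[N:6](=[O:5])[OH:8]` make and break, and where does it stand in its class?

The bond to be made is H7-O8, and the bonds to be broken are H7-C7 and C3-N6. As drawn, from left to right, this step is a five-centre loss of nitrous acid from a nitroalkane. The reactant, `CC(C)[CH2:7][C:3]1([N+:6](=[O:5])[O-:8])CCC1`, is a cyclobutane with a nitro group and an isobutyl group on one ring carbon. That carbon is C3; it bears no hydrogen, and N6 of the nitro group is bonded to it directly. N6 carries the formal positive charge, with O5 joined to it by a double bond and O8, which carries the formal negative charge, by a single bond. C7 is the methylene carbon of the side chain, bonded to C3, to the isopropyl group and to two hydrogens, one of them H7. On the product side stand two neutral molecules. One is the alkene `CC(C)[CH:7]=[C:3]1CCC1`, with the ring at C3 and the isopropyl group at C7. C7-C3 rises to a double bond. The other is nitrous acid, `[O:5]=[N:6][OH:8]`, in which O8 bears the former H7. H7 passes from C7 to O8, and N6 leaves C3 with both its oxygens.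

Electronic energies in the gas phase are used throughout; the geometries come from B3LYP-D3(BJ)/def2-SVP and stay the same at both levels; by reaction energy is meant the difference between the separate, relaxed molecules of the two sides. At B3LYP/def2-SVP this step's reaction energy is 22.4 kcal/mol; at B3LYP-D3(BJ)/def2-SVP it is 29.3 kcal/mol: the reaction energy shifts by +6.9 kcal/mol. Over 94 counted steps of this class, the same change of level shifts the reaction energy by +5.4 kcal/mol in the median, by +4.0 kcal/mol to +7.0 kcal/mol in eight of ten; this step, not one of those counted, lies inside that span. With a further step of this class in hand, its reaction energy at B3LYP/def2-SVP plus 5.4 kcal/mol stands for the one at B3LYP-D3(BJ)/def2-SVP, give or take 1.6 kcal/mol, as far as that span reaches from the median; that margin is on the change of level alone. Worked on this step, 22.4 kcal/mol plus 5.4 kcal/mol makes 27.8 kcal/mol, against 29.3 kcal/mol at B3LYP-D3(BJ)/def2-SVP, 1.5 kcal/mol away, inside the margin; taken over unchanged, the value at B3LYP/def2-SVP would lie 6.9 kcal/mol from the one at B3LYP-D3(BJ)/def2-SVP.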